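`COC[C:8]#[N+:1][S-:4].C[C:2](C)=[N:6]C(F)(F)F`

Take the propyl group on C8 and put a methoxymethyl group in its place: that is the one change between the two reactions in front of you today. Here is the methoxymethyl member as drawn: `COC[C:8]#[N+:1][S-:4].C[C:2](C)=[N:6]C(F)(F)F>>COC[C:8]1=[N:1][S:4][C:2](C)(C)[N:6]1C(F)(F)F`. The propyl member has the same partner and the same labels. Read along the varied chain. In both groups a methylene sits on C8, and the next atom along is a carbon in propyl and an oxygen in methoxymethyl.

What do you see at the reacting atoms? C8 is triple-bonded to N1, and N1 carries S4, with a formal plus on N1 and a formal minus on S4. In the partner, C2 holds two methyl groups and a double bond to N6, and N6 bears the trifluoromethyl group. Two bonds form, C8-N6 and S4-C2, while C8-N1 drops to a double bond and N6-C2 drops to a single bond. The product carries a five-membered ring. C8 gains a bond, and the changed group stands on C8. S4 sits two bonds from C8, through N1.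

So you have three questions. What does the swap do to the barrier? What happens at C8-N6, right at the carbon carrying the group? And does anything show up at S4-C2?

For the energies, the level is ωB97M-V/def2-TZVP//B3LYP-D3(BJ)/def2-SVP in the gas phase, the energies are given in electronic energy and a barrier is counted from the separated molecules, unless something else is named. In the calculation, from the propyl member to the methoxymethyl member the barrier in electronic energy above the separated molecules at ωB97M-V/def2-TZVP//B3LYP-D3(BJ)/def2-SVP in the gas phase goes down by 1.1 kcal/mol, from 5.2 kcal/mol to 4.1 kcal/mol.

Now go to the transition states. To speak of how far a bond has come, you need a yardstick: bond orders are Wiberg bond orders in the IAO basis, at B3LYP-D3(BJ)/def2-SVP. Start with C8-N6, the bond made at the carbon carrying the group. Here the two members are about the same in the C8-N6 distance and the mean share of their change in bond order that the two forming bonds have made, all at the transition state.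

Then turn to S4-C2, and ask how long it is. The optimised structures answer: S4-C2 at the transition state of the methoxymethyl member, 2.64 Å, is longer than that bond at the transition state of the propyl member, 2.55 Å. How evenly do the two new bonds come on? The synchronicity at the transition state of the methoxymethyl member, 0.96, is larger than that at the transition state of the propyl member, 0.89. Within the methoxymethyl member, S4-C2 and C8-N6 are about equally far along at the transition state of the methoxymethyl member. And where on the path do these saddle points sit? The transition state is early in both members.

Where does the step end? The reaction energy in electronic energy between the separate, relaxed molecules of the two sides at ωB97M-V/def2-TZVP//B3LYP-D3(BJ)/def2-SVP in the gas phase for the propyl member, -41.5 kcal/mol, is higher than that for the methoxymethyl member, -43.0 kcal/mol. Computed a second way, the barrier in electronic energy above the separated molecules at B3LYP-D3(BJ)/def2-SVP in the gas phase for the propyl member, -0.8 kcal/mol, and that for the methoxymethyl member, -1.8 kcal/mol, are about the same.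

Does the S4-C2 distance at the transition state go along with the barrier here?

In this pair the lower barrier in electronic energy above the separated molecules at ωB97M-V/def2-TZVP//B3LYP-D3(BJ)/def2-SVP in the gas phase goes with the longer S4-C2 distance at the transition state.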